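Which bonds have to be made and broken in `NC(N)[N:5]=[C:1]=O.C[CH3:9]>>C[CH2:9][C:1](=O)[NH:5]C(N)N`, and between which of the named atoms? Sorted by what happens to the bonds, this step stands with steps that start from two molecules, from a public data set, recomputed alike, in which likewise a carbon-carbon bond forms, a hydrogen-nitrogen bond forms, a carbon-hydrogen bond breaks and a carbon-nitrogen double bond becomes a single bond. Of a structure only the changing bonds, and which of them have an atom in common, decide on membership; 10 non-hydrogen atoms is the largest member's size. C9-C1 forms, N5-H9 forms, and C9-H9 breaks. N5-C1 drops to a single bond. What are the two molecules that bring these atoms? On the left you have an isocyanate: N5 is doubly bonded to C1, and C1 is doubly bonded to an oxygen. What else sits on N5? One carbon, and that carbon bears two amino groups and a hydrogen. As drawn, neither C1 nor N5 carries a hydrogen. The partner is ethane. C9 is one of its two carbons, and it carries a methyl group, H9 and two other hydrogens. How many atoms make up the ring of reacting atoms at the transition state? You count four: C9, C1, N5 and H9. What is new in the product? C1 now bears the ethyl group through C9, next to its oxygen and N5. N5 now bears the former H9, beside C1 and the carbon with the two amino groups. The new group is an amide.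

Counted from the separated molecules: electronic energies, gas phase, geometries from B3LYP-D3(BJ)/def2-SVP throughout. At M06-2X/def2-TZVP this step's barrier is 69.0 kcal/mol, at ωB97M-V/def2-TZVP 68.7 kcal/mol: a move by -0.3 kcal/mol. That move has a median of -0.9 kcal/mol in its class (76 steps computed alike) and runs from -1.6 kcal/mol to +0.5 kcal/mol in eight of ten: this step lies inside that span. The class's median move, -0.9 kcal/mol, is smaller than the allowance, so it is the allowance that counts; the barrier at ωB97M-V/def2-TZVP of a next step computed alike is estimated by its barrier at M06-2X/def2-TZVP with the class's median added, give or take 1.4 kcal/mol: eight of ten or more of the counted steps lay inside. Left as it stands, this step's 69.0 kcal/mol at M06-2X/def2-TZVP lies 0.3 kcal/mol from its barrier at ωB97M-V/def2-TZVP; adding the median gives 68.1 kcal/mol and leaves 0.6 kcal/mol: within the allowance; on this step the median added makes the miss larger, not smaller. This step is one of the 76 steps counted.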